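Let us put the step on the board and read it before we reason about it: `c1cc2cc(oc2cc1)-c1nc(sc1)C1CCN(CC1)CC(=O)N(c1[c:8]cnc(c1Cl)CC)C[CH:3]=[CH2:6]>>c1ccc2c(c1)cc(-c1nc(C3CCN(CC(=O)N4c5c(Cl)c(CC)nc[c:8]5[C@H:3](C4)[CH2:6])CC3)sc1)o2`. C8 is a carbon of the pyridine ring and carries the unpaired electron. One neighbour of C8 is a ring carbon bearing hydrogen. The other neighbour bears the amide nitrogen, and the next ring carbon beyond that bears the chlorine. The amide nitrogen also carries the allyl group, with a methylene group between it and C3. C3 is joined to C6 by a double bond.

What has to change? C3-C8 forms. C6-C3 falls to a single bond, and in the product the unpaired electron sits on C6. The change drawn is a closure of a five-membered ring by an aryl radical onto an allyl group.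

Now the questions we want answered. How far apart are C3 and C8 at the transition state? How much of the double bond between C6 and C3 remains there? How high does the barrier lie, and where does the step end up?

The calculation yields C3-C8 at 2.30 Å at the transition state and a C6-C3 distance of 1.35 Å in the transition state. We set the two outer pictures beside these. The reactant has C6-C3 of length 1.32 Å at the path's start, and the product has C6-C3 of length 1.48 Å in the path's last minimum. The same product structure has a C3-C8 distance of 1.52 Å in the path's last minimum.

On to the energies. Both energies and geometries were computed with OrbMol v2 (a neural network potential). Throughout, gas-phase electronic energy is meant, measured from the path's first minimum. Closing the ring costs a barrier of 2.6 kcal/mol. The balance of the step is a -34.9 kcal/mol reaction energy, from the first minimum to the last. The path began from one starting conformer. The potential approximates ωB97M-V in def2-TZVPD.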